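`CN[CH:5](C[CH:2]=[O:1])[OH:3]`

A: The bonds to make are C2-H5 and O1-H3, and the bonds to break are C5-H5 and O3-H3, all in `CN[CH:5](C[CH:2]=[O:1])[OH:3]>>CN[C:5](C[CH2:2][OH:1])=[O:3]`.

B: What is bonded to what at the start?

A: C5 holds H5, the hydroxyl oxygen O3 with its H3, and the methylamino nitrogen. A methylene carbon links C5 to C2, and C2 is double-bonded to O1.

B: And at the other end?

A: H5 passes from C5 to C2 and H3 passes from O3 to O1, in the same step. C5-O3 rises to a double bond and C2-O1 drops to a single bond, so C5 ends as an amide carbon and O1 as a hydroxyl oxygen.

B: Is there a ring at the saddle point?

A: There is. The reacting atoms form a ring of six atoms there: C2, O1, H3, O3, C5 and H5. The saddle point and the minima on both sides were optimised at B3LYP-D3(BJ)/def2-SVP, and the other levels are single points on those geometries.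

B: Then what is open is this: how high is the barrier, what is the reaction energy, and how far do those numbers differ from level to level?

A: What follows is electronic energy at B3LYP-D3(BJ)/def2-SVP in the gas phase wherever nothing else is named, with each barrier counted from the minimum at the reactant end of the path. For this hydrogen transfer, the calculation finds a barrier of 41.2 kcal/mol in electronic energy above the minimum at the reactant end of the path at B3LYP-D3(BJ)/def2-SVP in the gas phase.

B: And between the two ends?

A: The step has a reaction energy of -25.2 kcal/mol in electronic energy between the minima at the two ends of the path at B3LYP-D3(BJ)/def2-SVP in the gas phase.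

B: Now the first of the other levels. What is the barrier?

A: On those geometries, the step has a barrier of 47.0 kcal/mol in electronic energy above the minimum at the reactant end of the path at M06-2X/def2-TZVP//B3LYP-D3(BJ)/def2-SVP in the gas phase.

B: And the reaction energy there?

A: The step shows a reaction energy of -23.3 kcal/mol in electronic energy between the minima at the two ends of the path at M06-2X/def2-TZVP//B3LYP-D3(BJ)/def2-SVP in the gas phase.

B: How large is the shift in the barrier?

A: In electronic energy in the gas phase, the change from B3LYP-D3(BJ)/def2-SVP to M06-2X/def2-TZVP//B3LYP-D3(BJ)/def2-SVP raises the barrier, counted from the minimum at the reactant end of the path, by 5.9 kcal/mol.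

B: Next the remaining level, again on those geometries. What does it give?

A: On the same geometries, the step comes out with a barrier of 46.6 kcal/mol in electronic energy above the minimum at the reactant end of the path at ωB97M-V/def2-TZVP//B3LYP-D3(BJ)/def2-SVP in the gas phase. For the two ends of the step, the calculation yields a reaction energy of -22.9 kcal/mol in electronic energy between the minima at the two ends of the path at ωB97M-V/def2-TZVP//B3LYP-D3(BJ)/def2-SVP in the gas phase.

B: And the shift in the barrier for this one?

A: In electronic energy in the gas phase, the change from B3LYP-D3(BJ)/def2-SVP to ωB97M-V/def2-TZVP//B3LYP-D3(BJ)/def2-SVP raises the barrier, counted from the minimum at the reactant end of the path, by 5.4 kcal/mol.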